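The groups at the reacting atoms can be read off the drawn reaction: `N1(C(/C(CC1)=C/C1CS[C@H]2N(C(=O)[C@H]2NC(=O)/C(=N\O)c2csc(N)n2)C=1C(O)=O)=O)C[CH:5]=[CH2:6].[O-:3][N+:9]#[C:2]C1CCCCC1>>C(C1=C(/C=C2\CCN(C[C@H:5]3[O:3][N:9]=[C:2]([CH2:6]3)C3CCCCC3)C2=O)CS[C@@H]2[C@@H](C(N21)=O)NC(/C(=N\O)c1nc(N)sc1)=O)(O)=O`. In the substrate, C6 is a terminal methylene carbon, double-bonded to C5, and C5 carries one hydrogen and a methylene group bonded to a ring nitrogen. That nitrogen belongs to a five-membered ring and stands next to its carbonyl group. The substrate holds a second carbon-carbon double bond, attached to the same ring, and this bond appears unchanged in the product. The carboxylic acid, the four-membered ring, the aminothiazole and the oxime also appear unchanged on both sides of the arrow. In the cyclohexyl nitrile oxide, C2 bears the cyclohexyl ring and a triple bond to N9, and N9 bears O3, with a formal positive charge on N9 and a formal negative charge on O3.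

Read left to right, the step is a cycloaddition of a nitrile oxide to a terminal alkene.

The new bonds are C6-C2 and C5-O3, and the product holds a new five-membered ring. C6-C5 drops to a single bond, and C2-N9 is a double bond in the product. How far apart are the new bonding pairs at the saddle point? Which of the two new bonds has the greater bond order there? Which partner gives up charge? How high is the barrier, and where does the step finish? Both energies and geometries were produced by OrbMol v2 (a neural network potential). The potential imitates ωB97M-V/def2-TZVPD. Geometries and energies both include a correction from a small network trained on related steps at the potential's target DFT level.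

The saddle point shows 2.18 Å for C6-C2 and 2.27 Å for C5-O3 at the transition state. These contacts compare with C6-C2 measuring 1.51 Å at the product end and a C5-O3 distance of 1.45 Å at the product end of the path. For the bonding at the transition state, GFN2-xTB yielded charges and Wiberg bond orders. The two new bonds show a C6-C2 bond order of 0.27 in the transition state and a C5-O3 bond order of 0.19. Within the partners there is a C6-C5 bond order of 1.69, a C2-N9 bond order of 2.10 and an N9-O3 bond order of 1.35. The charges answer the question of the giving partner: the substrate has given up electron density at the saddle point, and the cyclohexyl nitrile oxide has taken up electron density at the saddle point.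

Now the energies. For these, the zero is the complex of both partners, with gas-phase electronic energy.

The step has a 16.9 kcal/mol barrier. The calculation assigns it an energy of reaction of -46.1 kcal/mol, from one end of the path to the other. A single conformer and arrangement of the partners was followed, and a lower one is not ruled out.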